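Take the drawing first: `c1(=O)[nH]c2[n:6]cc(nc2n1[C@@H](C)c1ccccc1)OC.[CH2:7](C=C)[Br:5]>>c12c([nH]c(n1[C@H](c1ccccc1)C)=O)[n+:6]([CH2:7]C=C)cc(n2)OC.[Br-:5]`

What sits on the reacting atoms? You see that N6 is a ring nitrogen with two carbon neighbours: one bears a hydrogen and stands next to the carbon with the methoxy group, and the other is a ring-fusion carbon bonded to the ring nitrogen that bears hydrogen. And C7? It is a methylene carbon with a vinyl group on one side and Br5 on the other. Compare the two sides of the arrow: N6-C7 is a new bond, C7-Br5 is lost, N6 carries a formal positive charge, and bromide stands on its own.

The drawing shows a halide displacement at carbon by the ring nitrogen of a pyridine-type heteroarene.

How high is the barrier of this step? Is it one number or several? What becomes of it when you change the kind of energy, and when you move the zero of the count?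

The measure is gas-phase electronic energy, from the separate molecules, except where stated. Energies and structures stem from OrbMol v2, which is a neural network potential.

How high, then, is the saddle point? This step has a barrier of 31.2 kcal/mol above the separated molecules, in electronic energy. The path began from a single initial conformer.

Now leave the bare electronic energy and turn to free energy. Under the treatment of low modes after Grimme, each vibration's entropy lies between that of a harmonic oscillator and that of a free rotor, the softer the vibration the closer to the rotor, while zero-point energy and enthalpy stay harmonic. With that treatment, this step shows a barrier of 44.9 kcal/mol above the isolated molecules, in free energy (1 atm, 298 K, low modes treated after Grimme). On the scale of free energy, the barrier counted from the separate molecules stands 13.7 kcal/mol higher than in electronic energy.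

And the zero? What do you get when the count leaves the separated molecules behind? The step then shows a barrier of 35.8 kcal/mol above the complex of both partners, in electronic energy. The electronic barrier is 4.6 kcal/mol higher from the complex of the two partners than from the separated molecules. On the free-energy side, the same zero gives a barrier of 37.2 kcal/mol above the two partners' complex, in free energy. The potential approximates ωB97M-V with def2-TZVPD.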